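`C[Si](C)(C)C[C@@H:1]1[C:3](C)=[CH:6][C:4]1=O`

Let us start at the board, with nothing but the drawing. You have a four-membered ring of carbons. C4 carries the carbonyl oxygen. Its neighbour C1 carries one hydrogen and a trimethylsilylmethyl group, with the silicon one carbon away from C1. The other neighbour of C1 is C3, which bears a methyl group and is drawn double to C6. C6 carries one hydrogen and closes the ring back to C4.

What becomes of this ring? Here is the reaction as drawn: `C[Si](C)(C)C[C@@H:1]1[C:3](C)=[CH:6][C:4]1=O>>C[Si](C)(C)C/[CH:1]=[C:3](/C)[CH:6]=[C:4]=O`. Compare the two sides atom by atom. C4-C1 breaks, so the ring is gone. C3-C1 rises to a double bond, and C6-C3 drops to a single bond. C4-C6 rises to a double bond, which leaves C4 with two double bonds, one to C6 and one to oxygen.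

The step drawn here, read from left to right, is an electrocyclic ring opening of a cyclobutenone to a vinylketene.

Now the questions. How high is the barrier of this step? From which point do you count it? And what becomes of the number when the method changes while the structures stay put?

One convention before any number: what follows is electronic energy at ωB97M-V/def2-TZVP on geometries from B3LYP-D3(BJ)/def2-SVP in the gas phase wherever nothing else is named, with each barrier counted from the reactant at its lowest located minimum. This ring opening has a 33.5 kcal/mol barrier at ωB97M-V/def2-TZVP//B3LYP-D3(BJ)/def2-SVP in the gas phase, in electronic energy, above the reactant at its lowest located minimum.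

Where else can the count begin? The path has a minimum at its reactant end, and that is a starting point of its own. The same saddle point then shows a 31.8 kcal/mol barrier at ωB97M-V/def2-TZVP//B3LYP-D3(BJ)/def2-SVP in the gas phase, in electronic energy, above the minimum at the reactant end of the path.

Now leave the zero alone and turn to the method. What does each one give? Keeping the structures of the saddle point and of the minima on both sides as B3LYP-D3(BJ)/def2-SVP gave them, the barrier in electronic energy above the reactant at its lowest located minimum in the gas phase is 31.6 kcal/mol at B3LYP-D3(BJ)/def2-SVP, 33.0 kcal/mol at M06-2X/6-311+G(d,p), 34.9 kcal/mol at M06-2X/6-31G(d), 34.5 kcal/mol at ωB97X-D/6-311+G(d,p) and 33.5 kcal/mol at ωB97M-V/def2-TZVP.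

How far does each one move the number? Take them one by one. With B3LYP-D3(BJ)/def2-SVP as the reference, M06-2X/6-311+G(d,p)//B3LYP-D3(BJ)/def2-SVP gives a barrier, counted from the reactant at its lowest located minimum, that is 1.4 kcal/mol higher, in electronic energy in the gas phase. Next, with B3LYP-D3(BJ)/def2-SVP as the reference, M06-2X/6-31G(d)//B3LYP-D3(BJ)/def2-SVP gives a barrier, counted from the reactant at its lowest located minimum, that is 3.3 kcal/mol higher, in electronic energy in the gas phase. And finally, with B3LYP-D3(BJ)/def2-SVP as the reference, ωB97X-D/6-311+G(d,p)//B3LYP-D3(BJ)/def2-SVP gives a barrier, counted from the reactant at its lowest located minimum, that is 2.9 kcal/mol higher, in electronic energy in the gas phase.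

Where does the step lead? The step carries a reaction energy of -1.4 kcal/mol at ωB97M-V/def2-TZVP//B3LYP-D3(BJ)/def2-SVP in the gas phase, in electronic energy, between the minima at the two ends of the path. The vinylketene stands at a reaction energy of -4.1 kcal/mol at B3LYP-D3(BJ)/def2-SVP in the gas phase, in electronic energy, between the minima at the two ends of the path.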